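The reactant `[H]/[N:3]=[N:7]/[C:8](=O)[CH:2](C)[CH:5]=O` is an open chain. C2 is a methine carbon that carries a methyl group, the formyl carbon C5 and the carbonyl carbon C8. C8 in turn is bonded to N7, and N7 is doubly bonded to N3, which bears a hydrogen. In the product `[H]/[N:3]=[N+:7]([CH:5]=O)/[C:8]([O-])=[CH:2]/C` the formyl group stands on N7, which is drawn with a positive charge, and the oxygen on C8 is drawn with a negative charge.

Which bonds must change for this? C5-N7 forms and C2-C5 breaks. As drawn, C2-C8 rises to a double bond, and the bond from C8 to its oxygen drops to a single bond. The formyl group thus moves from carbon to nitrogen across C8.

What would one expect from the structures alone? The forecaster reasoned that C2 lies between two carbonyl groups and could carry enolate character as its bond to the formyl carbon stretches. It reasoned that the lone pair on N7 would capture C5 only afterwards. The forecaster therefore expected C2-C5 to change before C5-N7, in a path of two stages across a single saddle. The forecaster argued that separating charge in the gas phase should be costly, so that the product should lie above the reactant and the transition state should be late. A cyclic arrangement of four atoms, the charge separation and the twisting of the formyl group out of conjugation were all expected to push the barrier up, the last mistakenly, since the formyl group starts on the saturated carbon C2 and has no conjugation to lose.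

Now the calculation, with its conventions: what follows is electronic energy at B3LYP-D3(BJ)/def2-SVP in the gas phase wherever nothing else is named, with each barrier counted from the minimum at the reactant end of the path, and by bond order is meant the Wiberg bond order in the IAO basis, by charge the IAO charge.

Where do the formyl carbon and its two partners stand at the start of the stretch? There, at 1% of the stretch of the path in which the bonds change the electronic energy at B3LYP-D3(BJ)/def2-SVP in the gas phase is 14.8 kcal/mol above the minimum at the reactant end of the path, with C5-N7 at 2.25 Å (bond order 0.08), C2-C5 at 1.59 Å (0.92).

How do the two bonds proceed from there? In the calculation C5-N7 is half changed at 35% of the stretch of the path in which the bonds change, and C2-C5 is half changed at 39% of that stretch. Concerning the sequence, the blind forecast that C2-C5 would change before C5-N7 along the path does not hold: along the path C5-N7 and C2-C5 change together. The forecast that the path would run in two stages does not hold: along the path the bonds change in one stage.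

Where is the top of the path? The search for the saddle point shows that the transition state lies at 44% of the stretch of the path in which the bonds change. On its character, the blind forecast that the transition state would be late holds: judged by how far the bond changes have come, the transition state is late.

How high is that top? The path itself has a barrier in electronic energy above the minimum at the reactant end of the path at B3LYP-D3(BJ)/def2-SVP in the gas phase that comes to 46.1 kcal/mol. A single-point energy on the same geometries yields a barrier in electronic energy above the minimum at the reactant end of the path at ωB97M-V/def2-TZVP//B3LYP-D3(BJ)/def2-SVP in the gas phase that comes to 55.0 kcal/mol. As to the height, the blind forecast of 35.0 kcal/mol for the barrier in electronic energy above the minimum at the reactant end of the path at B3LYP-D3(BJ)/def2-SVP in the gas phase came out 11.1 kcal/mol too low.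

What remains to look at beyond the saddle point is the distance between C2 and the departing formyl carbon, and the contact of that carbon with N7: at 74% of the stretch of the path in which the bonds change the electronic energy at B3LYP-D3(BJ)/def2-SVP in the gas phase is 40.3 kcal/mol above the minimum at the reactant end of the path, with C5-N7 at 1.50 Å (bond order 0.85), C2-C5 at 2.51 Å (0.11).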